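A: `C1[C@@H]2C[C@@H:1]2[CH2:7][O:8]1>>C(C1C[CH2:1]1)[O+:8]=[CH-:7]` is the first reaction. C1 is one of the two carbons shared by both rings of the starting molecule, and it bears one hydrogen. C7 is the methylene carbon bonded to C1, H7 is one of the two hydrogens on C7, and O8 is the ether oxygen bonded to C7.

B: Describe the two rings around the ether oxygen.

A: The reactant `C1OC[C@H]2C[C@@H]12` is a bicyclic ether. A three-membered carbon ring is fused to a five-membered ring that holds one oxygen flanked by two methylene groups. It has no double bond and no formal charge. `Cc1c[o:6][c:10]([OH:4])[c:2]1O>>[H]/[O+:4]=[C-:10]/[C:2]1(O)C(C)=C[O:6]1` is the second reaction. O6 is the ring oxygen of a furan, C10 is the ring carbon next to O6, and O4 is the oxygen of the hydroxyl group on C10. C2 is the ring carbon bonded to C10, and it bears a hydroxyl group of its own.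

B: The furan has a methyl group too; place it.

A: The methyl group stands on the ring carbon bonded to C2. The remaining ring carbon, next to O6, bears the only ring hydrogen.

B: Go through the bonds at C7.

A: In the bicyclic ether two bonds at C7 break and one bond at C1 forms. C7-C1 breaks, which opens the oxygen-holding ring and leaves the carbon ring whole. C7-H7 breaks and C1-H7 forms: the hydrogen goes from one carbon to its neighbour. O8-C7 rises to a double bond.

B: Describe C7 and O8 at the end.

A: In the product `[CH-:7]=[O+:8]CC1C[CH2:1]1` C7 keeps a single hydrogen and is drawn with a formal negative charge, O8 with a formal positive one. C7 is bonded to O8 alone among the heavy atoms. C1 now bears two hydrogens and is a plain methylene member of the cyclopropane, which hangs by a methylene group from O8.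

B: The same for C10 in the furan.

A: In the second reaction one bond breaks and one forms. C10-O6 breaks and C2-O6 forms: the ring oxygen shifts from one carbon to its neighbour. C10-O4 rises to a double bond. In the product `[H]/[O+:4]=[C-:10]/[C:2]1(O)[O:6]C=C1C` C10 ends outside the ring, held by C2. The ring that remains has four members: one oxygen, the carbon with the hydroxyl group, and the two carbons of a double bond, one of them with the methyl group. C10 is drawn with a formal negative charge and bears no hydrogen; O4 is drawn with a formal positive charge and still bears its hydrogen.

B: Compare the two charged carbon-oxygen ends, and then the rest.

A: Both products end in a carbon-oxygen double bond drawn with plus on oxygen and minus on carbon, absent at the start. In both, something moves from a carbon to the carbon next door, and three atoms carry the forming and breaking bonds while the oxygen that gains the double bond stands outside that triangle. What moves differs: a hydrogen in the ether, a ring oxygen in the furan. The ether is saturated and bears no hydroxyl group; the furan has ring double bonds, two hydroxyl groups and a methyl group. The ether's ring opens to a chain; the furan's ring contracts by one member. Sorting by what moves and by the count of molecules, in the first reaction a hydrogen is among the atoms whose bonds form or break, in the second reaction none is; both start from one molecule and end as one. The level is ωB97M-V/def2-TZVP on geometries from B3LYP-D3(BJ)/def2-SVP in the gas phase throughout; each barrier is counted from the minimum at the reactant end of the path. Zero-point and thermal terms come from a frequency calculation at B3LYP-D3(BJ)/def2-SVP, at 298.15 K. For the first reaction, in kcal/mol: 86.2 in electronic energy, 81.9 with zero-point energy, 81.9 as an enthalpy, 81.8 as a free energy (harmonic, 1 atm), 81.8 as a free energy (low modes after Grimme, 1 M). The second reaction's barrier in kcal/mol: electronic energy 86.6; with zero-point energy 85.3; enthalpy 84.9; free energy (harmonic, 1 atm) 85.9; free energy (low modes after Grimme, 1 M) 85.8. From 1 atm to 1 M neither free-energy barrier moves: in each reaction one species becomes one saddle point. Apart from the standard state, the last step moves the first reaction's barrier by 0.0 and the second's by -0.1 kcal/mol: the low modes' treatment after Grimme.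

B: H7 leaves C7 on the way. The furan keeps every hydrogen on its atom.

A: For the two shifts, adding zero-point energy moves the first reaction's barrier by -4.3 and the second reaction's by -1.3 kcal/mol: the first reaction's step is the lower by 3.0 kcal/mol.

B: Count the bonds to hydrogen in each drawing.

A: Eight in the bicyclic ether, all to carbon; six in the furan, four to carbon and two to oxygen. Next to the drawn counts, the first reaction has eight modes above 2,500 cm-1 in the reactant and seven at the saddle point; the second has six and six; in both the first count equals the number of bonds to hydrogen atoms.

B: C7-H7 breaks, and it is one of the eight.

A: With the bonds to hydrogen taken apart from the rest, the modes above 2,500 cm-1 move the first reaction's barrier by -4.4 and the second's by -0.3 kcal/mol: the first reaction's part is the lower by 4.1 kcal/mol; all other modes together move the first's by +0.1 and the second's by -1.0 kcal/mol.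

B: Put the hydrogen shift and the oxygen shift among other pairs.

A: As in 79 of 100 pairs of this kind, the reaction with a hydrogen among the atoms whose bonds form or break has the lower zero-point step. The modes above 2,500 cm-1 are the stretches of the bonds to hydrogen; in the first reaction the hydrogen whose bond breaks has no such stretch at the saddle point, and that stretch's zero-point energy comes off the barrier.

B: Now place the carbon-to-carbon move of H7 among its own kind.

A: Among the 830 reactions from one molecule, where a hydrogen goes from carbon to carbon, the zero-point step has a median of -3.7 and its first and last tenth at -5.2 and -2.7 kcal/mol: the first reaction's, -4.3 kcal/mol, lies between these two tenths. For the furan and its ring oxygen, -1.3 kcal/mol is the second reaction's zero-point step; the 665 reactions from one molecule with no hydrogen among the atoms whose bonds form or break, whose changing bonds close a ring of three, have a median of -1.8, with the first tenth at -2.6 and the last at -1.0 kcal/mol: it lies between the two tenths.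

B: Return to the ether and the furan side by side.

A: Across the hydrogen shift and the oxygen shift, in electronic energy the two barriers lie within 1.0 kcal/mol of each other; in free energy (low modes after Grimme, 1 M) the second reaction's is the higher by 4.0 kcal/mol.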